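In `Clc1cccc([C@H:8]2[CH:1]=[CH:4][O:2]2)c1>>Clc1cccc(/[CH:8]=[CH:1]/[CH:4]=[O:2])c1`, one group other than hydrogen stands on the reacting atoms: a chlorophenyl group on C8, with its chlorine meta to the aryl carbon that bears C8. As drawn, from left to right, this step is a four-electron ring opening of a 2H-oxete.

The reactant `Clc1cccc([C@H:8]2[CH:1]=[CH:4][O:2]2)c1` has a four-membered ring of one oxygen and three carbons. Read around the ring from C8, the atoms run O2, C4, C1, and back to C8. C8 is the saturated carbon of the ring: it bears the aryl group and one hydrogen, it is bonded to O2 and to C1, and it is the one stereocentre of the molecule as drawn. C1 and C4 are the two alkene carbons of the ring, each with one hydrogen. C1 is the neighbour of C8 and C4 is the neighbour of O2. O2 links C4 to C8 and carries no substituent.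

Four bonds of this ring change, and no bond forms between atoms that were unbonded in the reactant. The ring opens at O2-C8, which breaks. O2-C4 rises to a double bond. C1-C8 rises to a double bond. C4-C1 drops to a single bond. No bond of the aryl group changes as drawn, and each of the three ring carbons keeps its hydrogen, so reactant and product are isomers.

The product `[O:2]=[CH:4]/[CH:1]=[CH:8]/c1cccc(Cl)c1` is an open-chain unsaturated aldehyde. New in it are the carbonyl group at C4, with O2 as its terminal oxygen, and the trans double bond C1-C8, with the aryl group on C8. The stereocentre at C8 is gone, and the aryl group, C8, C1, C4 and O2 now form one run of alternating single and double bonds.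

Counted from the reactant at its lowest located minimum; in this class one molecule passes through the saddle point; all at B3LYP-D3(BJ)/def2-SVP, geometries and harmonic frequencies too, as an ideal gas at 298.15 K and 1 atm. From electronic to Gibbs free energy a barrier adds three changes: zero-point energy, thermal enthalpy, and entropy times minus the temperature. A correction of -0.7 kcal/mol leads from 17.1 kcal/mol in electronic energy to 16.4 kcal/mol in free energy. Over 212 counted reactions of the class: a median of -1.9 kcal/mol, -2.6 kcal/mol to -1.0 kcal/mol for four in five; here it lies over that range. Taking 1.9 kcal/mol off the electronic barrier of each of these reactions gave the one in free energy to within 0.9 kcal/mol in at least four cases in five: the margin to keep. What the median correction gives here, 15.2 kcal/mol, misses the computed 16.4 kcal/mol by 1.2 kcal/mol: outside the margin.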